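What happens, bond by bond, when these two molecules react?

Let us take it slowly and start with the drawing: `c1ccc([C:5]#[N+:4][S-:9])cc1.CC(=O)OC[C:1]#[C:7]C>>CC(=O)OC[c:1]1[c:5](-c2ccccc2)[n:4][s:9][c:7]1C`. In the nitrile sulfide a phenyl ring sits on C5. C5 is triple-bonded to N4, which carries a formal positive charge, and N4 is bonded to S9, which carries a formal negative charge. The reacting chain runs C5, N4, S9, and its two ends are C5, with the phenyl ring, and S9, which bears no other group. In the alkyne the triple bond lies between C1 and C7. Next to C1 stands a methylene group, and that methylene carries the oxygen of an acetate ester. On C7 sits a methyl group.

Now read the right-hand side. C5-C1 forms, and S9-C7 forms. C5 is joined to C1, the carbon next to the methylene, and S9 is joined to C7, the carbon with the methyl group. The drawn product holds a five-membered ring, with the nitrogen and the sulfur side by side. C5-N4 and C1-C7 are drawn as triple bonds on the left and as ring bonds on the right.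

As drawn, from left to right, this step is a 1,3-dipolar cycloaddition of a nitrile sulfide to an alkyne.

That covers the structures, and the path comes next. Unless something else is named, an energy here is an electronic energy at B3LYP-D3(BJ)/def2-SVP in the gas phase and a barrier is counted from the complex of the two partners. Bond orders are Wiberg bond orders in the IAO basis.

Keep your eye on two pairs of atoms, C5 with C1 and S9 with C7. 2% into the stretch of the path in which the bonds change, the electronic energy at B3LYP-D3(BJ)/def2-SVP in the gas phase stands at 13.3 kcal/mol above the complex of the two partners; C5-C1 is 2.65 Å long (bond order 0.06), S9-C7 is 2.88 Å long (0.08).

Where does the transition state lie? The transition state comes at 24% of the stretch of the path in which the bonds change.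

How high does the path stand at that point? The calculation gives an 18.0 kcal/mol barrier at B3LYP-D3(BJ)/def2-SVP in the gas phase, in electronic energy, above the complex of the two partners. Beside that figure stands a 19.6 kcal/mol barrier at ωB97M-V/def2-TZVP//B3LYP-D3(BJ)/def2-SVP in the gas phase, in electronic energy, above the complex of the two partners.

How far have the bond changes come there? Judged by how far the bond changes have come at the transition state, 20% on average (under 40% early, over 60% late), the transition state is early; the per cent of the stretch says where it lies on the way, which is another measure. The path runs in one stage.

Return now to C5-C1 and S9-C7, the two bonds that form. 98% into the stretch of the path in which the bonds change, the electronic energy at B3LYP-D3(BJ)/def2-SVP in the gas phase stands at 54.4 kcal/mol below the complex of the two partners; C5-C1 is 1.48 Å long (bond order 1.15), S9-C7 is 1.88 Å long (1.09).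

At 98% of that stretch the path is not yet at its end: the energy there lies 12.8 kcal/mol above the minimum at the product end of the path. Across the path, the calculation finds a -67.2 kcal/mol reaction energy at B3LYP-D3(BJ)/def2-SVP in the gas phase, in electronic energy, between the minima at the two ends of the path. This step's reaction energy is better taken from ωB97M-V/def2-TZVP, which on the same geometries gives -77.0 kcal/mol.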